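`C[C:4](=[CH2:5])[C:8](Cl)=[CH2:9].[CH2:7]=[O:6]`

Start with what the drawings settle. Both dienes carry a methyl group on C4; the group on C8 is a chlorine in the chloro member, `[CH2:5]=[C:4](C)[C:8](=[CH2:9])Cl`, and a methoxy group in the methoxy member, `[CH2:5]=[C:4](C)[C:8](=[CH2:9])OC`. The partner in each case is formaldehyde, `[CH2:7]=[O:6]`. Two bonds form, C5-C7 and C9-O6, while C4-C8 rises to a double bond and C4-C5, C8-C9 and C7-O6 drop to single bonds. Where does the varied group sit relative to all this? It stands on C8, an atom that takes no new partner as drawn, and directly next to C9, which bonds to O6.

What should this change do to the barrier? The forecaster reasoned that formaldehyde would draw on the diene's occupied orbital. It expected the methoxy group to raise that orbital and the chlorine to drain electron density from the diene. It also thought that the methoxy group would polarise the diene toward C9, and that this would suit the path poorly with oxygen bonding there. A twist of the methoxy group beside the methyl should cost a little as well. The forecaster concluded that the methoxy member would have the lower barrier, and it guessed a figure for the gap.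

Energies are given in electronic energy at ωB97M-V/def2-TZVP//B3LYP-D3(BJ)/def2-SVP in the gas phase, unless something else is named, and a barrier is counted from the separated molecules. The blind forecast that the methoxy member would have the lower barrier does not hold: the barrier in electronic energy above the separated molecules at ωB97M-V/def2-TZVP//B3LYP-D3(BJ)/def2-SVP in the gas phase for the chloro member, 22.3 kcal/mol, is lower than that for the methoxy member, 25.5 kcal/mol. On the size of the gap, the blind forecast of 2.0 kcal/mol for the gap by which the methoxy member would lie below the other, both barriers taken in electronic energy above the separated molecules at ωB97M-V/def2-TZVP//B3LYP-D3(BJ)/def2-SVP in the gas phase, came out 5.2 kcal/mol too large. As one difference between the members, the barrier in electronic energy above the separated molecules at ωB97M-V/def2-TZVP//B3LYP-D3(BJ)/def2-SVP in the gas phase of the chloro member lies 3.2 kcal/mol below that of the methoxy member. A sceptic asks for a second estimate on the same structures: the barrier in electronic energy above the separated molecules at B3LYP-D3(BJ)/def2-SVP in the gas phase for the methoxy member, 19.3 kcal/mol, is higher than that for the chloro member, 16.7 kcal/mol.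

What has to be known next is what each transition state looks like. Bond orders are Wiberg bond orders in the IAO basis, at B3LYP-D3(BJ)/def2-SVP. The group stands on C8, next to C9. How long is C9-O6 in each member? C9-O6 at the transition state of the chloro member, 2.08 Å, is shorter than that bond at the transition state of the methoxy member, 2.15 Å. And how far has that bond come? The share of its change in bond order that C9-O6 has made at the transition state of the methoxy member, 30%, and that at the transition state of the chloro member, 33%, are about the same.

The other new bond starts from C5, which is joined to C4, and C4 to C8. How far has C5-C7 come? The share of its change in bond order that C5-C7 has made at the transition state of the chloro member, 48%, is smaller than that at the transition state of the methoxy member, 54%. Which bond stands where within the methoxy member? C5-C7 is further along than C9-O6 at the transition state of the methoxy member. And the position of the saddle point along the path? The transition state is central in both members.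

Where does the step end? The reaction energy in electronic energy between the separate, relaxed molecules of the two sides at ωB97M-V/def2-TZVP//B3LYP-D3(BJ)/def2-SVP in the gas phase for the methoxy member, -27.4 kcal/mol, is higher than that for the chloro member, -34.0 kcal/mol.

One measurement at the transition state remains to be read, the length of the bond at C5. C5-C7 at the transition state of the chloro member, 2.01 Å, is longer than that bond at the transition state of the methoxy member, 1.92 Å. Does the C5-C7 distance at the transition state go along with the barrier in this pair?

In this pair the lower barrier in electronic energy above the separated molecules at ωB97M-V/def2-TZVP//B3LYP-D3(BJ)/def2-SVP in the gas phase goes with the longer C5-C7 distance at the transition state.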